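The bonds to be made and broken carry their atom labels in `C[Si](C)(C)[C@H:3]1[C:4](=O)[CH:1]=[C:6]1Br>>C[Si](C)(C)/[CH:3]=[C:6](\Br)[CH:1]=[C:4]=O`. As drawn, from left to right, this step is an electrocyclic ring opening of a cyclobutenone to a vinylketene. C4-C3 breaks, and the product holds no bond between atoms that stood unbonded in the reactant. The other changes lie in bonds present on both sides: C6-C3 rises to a double bond, C4-C1 rises to a double bond, and C1-C6 drops to a single bond. The reactant is a four-membered carbon ring that holds a ketone and a ring double bond. The product is an open chain of four carbons that ends in a ketene unit. C3 carries a trimethylsilyl group and a hydrogen, and the reactant draws it as a stereocentre. C6 carries the bromine, and C1 carries a hydrogen. C4 bears the oxygen: it is a ketone carbon in the reactant and, in the product, the central carbon of the ketene, double-bonded to both C1 and the oxygen. The product as drawn places the trimethylsilyl group and the bromine on the same side of C6-C3. C3 and C4, neighbours in the ring, become the two ends of the carbon chain. One set of geometries, optimised at B3LYP-D3(BJ)/def2-SVP, serves both levels; electronic energies in the gas phase are used throughout; by reaction energy is meant the difference between the reactant and the product, each at its lowest located minimum. The reaction energy of this step is -3.7 kcal/mol at B3LYP-D3(BJ)/def2-SVP, -1.6 kcal/mol at ωB97M-V/def2-TZVP; the shift is +2.1 kcal/mol. For this class (919 counted steps), the same change of level shifts the reaction energy by +2.6 kcal/mol in the median, by +1.2 kcal/mol to +4.1 kcal/mol in eight of ten; this step, one of those counted, lies inside that span. As to a further step of the class, its reaction energy at B3LYP-D3(BJ)/def2-SVP plus 2.6 kcal/mol stands for the one at ωB97M-V/def2-TZVP; 1.5 kcal/mol is the margin, that span's farthest reach from its median; it is the shift's spread that the margin measures: how near either level comes to the true value is another matter. On this step: -3.7 kcal/mol plus 2.6 kcal/mol gives -1.1 kcal/mol; the calculation at ωB97M-V/def2-TZVP has -1.6 kcal/mol; the two values lie 0.5 kcal/mol apart, inside the margin.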